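Reaction for these notes: `c1ccc([N+:1](=[CH2:3])[O-:8])cc1.O=C1OC[CH:2]=[CH:5]1>>O=C1OC[C@@H:2]2[CH2:3][N:1](c3ccccc3)[O:8][C@H:5]12`.

On seeing these structures, the forecaster thought that the ring carbonyl would pull electron density out of the ring double bond and make it a good partner for the nitrone carbon.

The step drawn here, read from left to right, is a 1,3-dipolar cycloaddition of a nitrone to an alkene. Partner A is `[CH2:3]=[N+:1]([O-:8])c1ccccc1`, which bears N1, C3 and O8, and partner B is `O=C1[CH:5]=[CH:2]CO1`, which bears C2 and C5.

Reading the drawing: in partner A, N1 carries the phenyl ring, O8 and C3, with a positive formal charge on N1 and a negative one on O8. C3 is a methylene end, double-bonded to N1. Partner B is a five-membered ring. C2 and C5 are joined by its double bond, C5 is bonded to the carbonyl carbon, and C2 is bonded to the ring methylene. Two bonds form, C3-C2 and O8-C5, and they close a new five-membered ring of N1, C3, C2, C5 and O8.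

The forecaster reasoned that C2, remote from the carbonyl, would be the most electrophilic alkene carbon. It reasoned that C3-C2 should be the more advanced bond, and that O8-C5 should trail it. Both forming distances were expected to stay well beyond their product values, with the carbon-carbon one the shorter.

For the height of the climb, the forecaster argued that the cyclic, cis-locked alkene and the ring fusion being built would add some cost. It thought that the small, unsubstituted nitrone carbon would keep the approach easy. A moderate barrier was expected from those two considerations. The forecaster concluded that a strongly exothermic reaction with bonds still long should have an early transition state.

Now the calculation. The path has a single stage, and the saddle point carries a single imaginary frequency of 393i cm-1. In that mode, the two new bonds do not share the motion evenly: of the stretching of the two forming bonds in the imaginary mode, C3-C2 makes up 77%.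

Energies next. Unless something else is named, an energy here is an electronic energy at ωB97M-V/def2-TZVP on geometries from B3LYP-D3(BJ)/def2-SVP in the gas phase and a barrier is counted from the separated molecules. For this step the calculation has a barrier that comes to 8.7 kcal/mol in electronic energy above the separated molecules at ωB97M-V/def2-TZVP//B3LYP-D3(BJ)/def2-SVP in the gas phase. The blind forecast of 15.5 kcal/mol for the barrier in electronic energy above the separated molecules at ωB97M-V/def2-TZVP//B3LYP-D3(BJ)/def2-SVP in the gas phase lies 6.8 kcal/mol over the calculated value. The overall balance of the step is a reaction energy that comes to -33.6 kcal/mol in electronic energy between the separate, relaxed molecules of the two sides at ωB97M-V/def2-TZVP//B3LYP-D3(BJ)/def2-SVP in the gas phase.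

Then the geometry, one new bond at a time. The carbon-carbon bond ends at a C3-C2 distance of 1.54 Å at the product end of the path, and the optimised saddle structure has a C3-C2 distance of 2.08 Å at the transition state. The forecast of 2.18 Å for C3-C2 is 0.10 Å longer than the calculated value and counts as a hit.

The oxygen end of the ring ends at an O8-C5 distance of 1.44 Å at the product end of the path, and the same structure has an O8-C5 distance of 2.22 Å at the transition state. The forecast of 2.45 Å for O8-C5 is 0.23 Å longer than the calculated value.

Last question: what does the electronic structure look like at this point on the path? The bond orders are of Wiberg's kind, in the IAO basis and the charges are IAO charges, at B3LYP-D3(BJ)/def2-SVP. The new bonds stand at C3-C2 with a bond order of 0.45 at the transition state and O8-C5 with a bond order of 0.28. Around the rest of the reacting ring, the calculation has C3-N1 with a bond order of 1.31, C2-C5 with a bond order of 1.44 and N1-O8 with a bond order of 1.26.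

Charge passes between the two molecules as well: partner A has given up 0.07 e of charge at the transition state, and partner B has taken up 0.07 e of charge at the transition state.

Now the progress of each new bond. C3-C2 has made 44% of its change in bond order at the transition state, and O8-C5 has made 28% of its change in bond order. The two forming bonds have made 36% of their change in bond order on average. The blind forecast that the transition state would be early holds: this is an early transition state.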